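Which bonds have to be made and which broken in `COC(OC)[C:9]1=[CH:10][CH2:7][S:8](=O)(=O)[CH2:1][CH:2]=[CH:4]1>>COC(OC)/[C:9]([CH:10]=[CH2:7])=[CH:4]/[CH:2]=[CH2:1].O=[S:8]=O`? C7-S8 and C1-S8 break, and the drawing shows no pair of atoms that acquires a bond where none stood. The step drawn here, read from left to right, is a cheletropic loss of sulfur dioxide from a 2,7-dihydrothiepine 1,1-dioxide to a hexa-1,3,5-triene whose middle double bond is cis along the chain. What do you have in the reactant, `COC(OC)[C:9]1=[CH:10][CH2:7][S:8](=O)(=O)[CH2:1][CH:2]=[CH:4]1`? Read it as a seven-membered ring: S8 stands between the methylene carbons C7 and C1 and carries two oxygens. C7 is bonded to C10 and C1 to C2, and the two ring double bonds, C9-C10 and C4-C2, are joined through the single bond C9-C4. What do the remaining ring carbons carry? C10, C2 and C4 each carry one hydrogen, and C9 carries the dimethoxymethyl group. Now look at the right-hand side. S8 leaves with its two oxygens as `O=S=O`. In the triene `[CH2:1]=[CH:2]/[CH:4]=[C:9](\[CH:10]=[CH2:7])C(OC)OC`, C7-C10 rises to a double bond, C9-C4 rises to a double bond, and C2-C1 rises to a double bond. C10-C9 drops to a single bond, and C4-C2 drops to a single bond. Where do you find the dimethoxymethyl group now? It stands on C9, at one end of the middle double bond, and C7 and C1 are the two methylene ends of the chain. A barrier is counted from the reactant at its lowest located minimum; nothing was optimised in a solvent model: the gas-phase geometries are kept, and the energy in such a model is computed on them as they are; all barriers rest on electronic energies from B3LYP-D3(BJ)/def2-SVP. For this step a barrier of 20.3 kcal/mol in the gas phase stands beside one of 21.1 kcal/mol in a conductor-like polarizable continuum model of toluene; that makes a shift of +0.8 kcal/mol. Among the steps counted for the class, 137 in all, a median shift of +0.6 kcal/mol is found, and a span of +0.1 kcal/mol to +0.8 kcal/mol for eight of ten; this step, itself counted, lies at the upper edge of that span. As for a further step of this class, add 0.6 kcal/mol to the value in the gas phase, and the result estimates that step's barrier in the conductor-like model of toluene, the margin being 0.5 kcal/mol, the farthest that the span runs from its median; that margin is on the change of medium alone; more than half of the median shift is margin here (0.5 kcal/mol of 0.6 kcal/mol): the direction carries to a further step, the size much less so. Taking this step as the case, 20.3 kcal/mol plus 0.6 kcal/mol is 20.9 kcal/mol; computed in the conductor-like model of toluene, the barrier is 21.1 kcal/mol; the two lie 0.2 kcal/mol apart, inside the margin; with nothing added the gap would be 0.8 kcal/mol. This step's gas-phase barrier is better taken from ωB97M-V/def2-TZVP, which on the same geometries gives 37.1 kcal/mol.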